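In `C1C[C@@H:4]([O:1][CH:7]=[O:2])[CH2:6]C1>>[OH:2][CH:7]=[O:1].C1C[CH:4]=[CH:6]C1`, the bonds to be made and broken can be named at once: H6-O2 forms, and H6-C6 and C4-O1 break. The reactant is cyclopentyl formate, an ester in which O1 joins the ring carbon C4 to the carbonyl carbon C7, and C7 carries O2 as its doubly bonded oxygen. The ring has five carbons, and C6 stands next to C4 in it. H6 is one of the two hydrogens on C6. The three remaining ring carbons carry no labels and keep their bonds, and the hydrogen on C7 stays on that carbon. One molecule of the ester gives two molecules, and no further species is drawn on either side.

The oxygen that takes up H6 is O2, and the oxygen that leaves C4 is O1, so the two oxygens of the ester trade roles. O1 begins as the singly bonded link between C4 and C7 and finishes as the carbonyl oxygen of formic acid. O2 begins as the carbonyl oxygen and finishes as the hydroxyl oxygen. In terms of bonds, O1-C7 rises to a double bond and C7-O2 drops to a single bond. On the ring side, C6-C4 rises to a double bond, which gives cyclopentene as the other product.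

The chain of atoms from H6 to O2 runs through C6, C4, O1 and C7. At the saddle point the reacting atoms H6, O2, C7, O1, C4 and C6 form a ring of six atoms. The end structures tell which bonds change; how far each has changed at that saddle point is a separate matter, and no claim on it is made here. What remains is the height of this one saddle point.

Each number in a solvent rests on single points at the gas-phase geometries, in electronic energy at B3LYP-D3(BJ)/def2-SVP, and is set against the gas phase; the barrier is counted from the minimum at the reactant end of the path; up to 0.5 kcal/mol counts as about the same. For this saddle point the calculation finds a barrier of 39.4 kcal/mol in the gas phase. With the conductor-like model, acetonitrile lowers the barrier by 1.5 kcal/mol; toluene lowers it by 0.9 kcal/mol. With SMD, acetonitrile lowers the barrier by 1.2 kcal/mol; toluene lowers it by 0.7 kcal/mol. The conductor-like model and SMD lie within 0.5 kcal/mol of each other in the barrier, for each solvent. The charges are IAO charges. The named atoms as drawn are H6 on C6, the ring carbons C4 and C6, the ester oxygens O1 and O2, and the carbonyl carbon C7, and at them H6-O2 forms, H6-C6 and C4-O1 break, C6-C4 and O1-C7 rise to double bonds, and C7-O2 drops to a single bond. At the transition state the named atoms bear 0.39 e more charge, signs aside, than at the reactant end of the path. Take the 2,962 steps computed alike whose named atoms bear over 0.10 e more charge, signs aside, at the transition state: in every 100 of them acetonitrile in the conductor-like model lowers the barrier in 71, leaves it about the same in 20 and raises it in 9; this step is among the 71 with the lower barrier; in SMD acetonitrile lowers this step's barrier.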